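`CC(C)[C@@H:5]([CH:8]=[CH2:4])[O:6][C:9](C(Cl)(Cl)Cl)=[NH:3]`

What is the barrier of this step, and on which choices does that number rest?

The ring of atoms in which the bonds change has six members, N3, C9, O6, C5, C8 and C4, and it is set out in the step as drawn: `CC(C)[C@@H:5]([CH:8]=[CH2:4])[O:6][C:9](C(Cl)(Cl)Cl)=[NH:3]>>CC(C)/[CH:5]=[CH:8]/[CH2:4][NH:3][C:9](C(Cl)(Cl)Cl)=[O:6]`. As drawn, from left to right, this step is a [3,3]-sigmatropic rearrangement of an allylic imidate to an amide (the Overman type). In the reactant, C9 carries a double bond to N3 and a single bond to O6, and O6 links C9 to C5. C5 bears the isopropyl group and is joined to C8, while C8 is doubly bonded to the terminal carbon C4. Reading across the arrow, N3-C4 forms and O6-C5 breaks. C9-O6 rises to a double bond and N3-C9 drops to a single bond. C5-C8 rises to a double bond and C8-C4 drops to a single bond. At the saddle point, the calculation has these six atoms in a chair, roughly as in the chair form of cyclohexane.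

How high is that saddle point, from which starting point is it counted, and how far does its height move with the level of theory?

For the energies, unless something else is named, an energy here is an electronic energy at ωB97M-V/def2-TZVP on geometries from B3LYP-D3(BJ)/def2-SVP in the gas phase and a barrier is counted from the reactant at its lowest located minimum. Counted in that way, the step has a 33.9 kcal/mol barrier in electronic energy above the reactant at its lowest located minimum at ωB97M-V/def2-TZVP//B3LYP-D3(BJ)/def2-SVP in the gas phase.

The minimum at the reactant end of the path is a starting point of its own. From there, the calculation arrives at a 34.1 kcal/mol barrier in electronic energy above the minimum at the reactant end of the path at ωB97M-V/def2-TZVP//B3LYP-D3(BJ)/def2-SVP in the gas phase.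

Now the level of theory, with the structures left untouched. With the saddle point and the minima on both sides kept as optimised at B3LYP-D3(BJ)/def2-SVP, the barrier in electronic energy above the reactant at its lowest located minimum in the gas phase comes to 29.1 kcal/mol at B3LYP-D3(BJ)/def2-SVP, 26.9 kcal/mol at B3LYP-D3(BJ)/def2-TZVP, 35.6 kcal/mol at M06-2X/def2-TZVP, 30.6 kcal/mol at PBE0-D3(BJ)/def2-TZVP and 33.9 kcal/mol at ωB97M-V/def2-TZVP. Three shifts belong beside these values. The first keeps the functional of the geometry: set against B3LYP-D3(BJ)/def2-SVP, B3LYP-D3(BJ)/def2-TZVP//B3LYP-D3(BJ)/def2-SVP lowers the barrier, counted from the reactant at its lowest located minimum, by 2.2 kcal/mol; both barriers are in electronic energy in the gas phase. For the second, set against B3LYP-D3(BJ)/def2-SVP, PBE0-D3(BJ)/def2-TZVP//B3LYP-D3(BJ)/def2-SVP raises the barrier, counted from the reactant at its lowest located minimum, by 1.5 kcal/mol; both barriers are in electronic energy in the gas phase. For the third, set against B3LYP-D3(BJ)/def2-SVP, M06-2X/def2-TZVP//B3LYP-D3(BJ)/def2-SVP raises the barrier, counted from the reactant at its lowest located minimum, by 6.5 kcal/mol; both barriers are in electronic energy in the gas phase.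

Where does the step lead? The step ends with a reaction energy that comes to -19.0 kcal/mol in electronic energy between the minima at the two ends of the path at B3LYP-D3(BJ)/def2-SVP in the gas phase. The calculation finds a reaction energy that comes to -15.7 kcal/mol in electronic energy between the minima at the two ends of the path at ωB97M-V/def2-TZVP//B3LYP-D3(BJ)/def2-SVP in the gas phase.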